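Two bonds have to be made in `CCC[C:3]#[N+:1][S-:4].CCS[CH:2]=[CH2:8]>>CCC[C:3]1=[N:1][S:4][CH2:8][C@@H:2]1SCC`: C3-C2 and S4-C8. In the same step, C2-C8 drops to a single bond, and C3-N1, drawn triple on the left, is drawn double on the right. On the left, C3 carries the propyl chain, N1 carries a formal positive charge and S4 a formal negative charge. In the alkene, C2 bears the ethylthio group and C8 is the methylene end. The new bonds thus join C3 to the carbon with the sulfur substituent and S4 to the methylene end. The product `CCCC1=NSC[C@@H]1SCC` holds a five-membered ring and no formal charges. The step drawn here, read from left to right, is a 1,3-dipolar cycloaddition of a nitrile sulfide to an alkene.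

How high is the saddle point between these two ends? Is its height one number, or several? And where does the step lead? A barrier becomes a definite number once its kind of energy, its zero, its level and its medium are named. Here, energies are given in electronic energy at ωB97M-V/def2-TZVP//B3LYP-D3(BJ)/def2-SVP in the gas phase, unless something else is named, and a barrier is counted from the separated molecules. In the calculation, the step has a barrier in electronic energy above the separated molecules at ωB97M-V/def2-TZVP//B3LYP-D3(BJ)/def2-SVP in the gas phase that comes to 9.5 kcal/mol.

That same saddle point carries several numbers. The geometries stay fixed for this comparison. On the geometries optimised at B3LYP-D3(BJ)/def2-SVP, the saddle point's and those of the minima on both sides, the barrier in electronic energy above the separated molecules in the gas phase comes to 3.4 kcal/mol at B3LYP-D3(BJ)/def2-SVP, 15.8 kcal/mol at B3LYP/6-31G(d), 4.6 kcal/mol at B3LYP-D3(BJ)/6-31G(d), 6.0 kcal/mol at PBE0-D3(BJ)/def2-TZVP and 9.5 kcal/mol at ωB97M-V/def2-TZVP. Each of these values can also be read as a shift against the first of them. Going from B3LYP-D3(BJ)/def2-SVP to B3LYP/6-31G(d)//B3LYP-D3(BJ)/def2-SVP, in electronic energy in the gas phase, raises the barrier, counted from the separated molecules, by 12.4 kcal/mol. Keeping the same reference, going from B3LYP-D3(BJ)/def2-SVP to B3LYP-D3(BJ)/6-31G(d)//B3LYP-D3(BJ)/def2-SVP, in electronic energy in the gas phase, raises the barrier, counted from the separated molecules, by 1.2 kcal/mol. With that reference once more, going from B3LYP-D3(BJ)/def2-SVP to PBE0-D3(BJ)/def2-TZVP//B3LYP-D3(BJ)/def2-SVP, in electronic energy in the gas phase, raises the barrier, counted from the separated molecules, by 2.6 kcal/mol.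

There remains the end of the path, the closed ring. The step has a reaction energy in electronic energy between the minima at the two ends of the path at ωB97M-V/def2-TZVP//B3LYP-D3(BJ)/def2-SVP in the gas phase that comes to -42.1 kcal/mol. The same step has a reaction energy in electronic energy between the minima at the two ends of the path at B3LYP-D3(BJ)/def2-SVP in the gas phase that comes to -34.5 kcal/mol.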